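Student: In `COC(O)N[CH2:4][CH2:8][NH2:6]>>[NH2+:6]=[CH-:8].COC(O)N[CH3:4]`, where on the path does the transition state lie, and how high is it?

Let us begin with what the drawing shows. The reactant `COC(O)N[CH2:4][CH2:8][NH2:6]` is a chain. At one end stands a carbon that bears a methoxy group, a hydroxyl group and a nitrogen. That nitrogen is bonded to the methylene carbon C4, C4 is bonded to C8, and C8 carries the hydrogen H8 and the amino nitrogen N6. On the product side there are two molecules. In `[CH3:4]NC(O)OC` C4 has become a methyl group on the nitrogen. In `[CH-:8]=[NH2+:6]` C8 is left with one hydrogen and N6, and it is drawn with a formal negative charge beside a formal positive charge on N6. So C4-C8 breaks, C8-H8 breaks and C4-H8 forms. C4, C8 and H8 make up a three-membered ring at the transition state, and N6 stands outside that ring.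

Before any number, here is how a forecaster who saw only the structures went about it. The forecaster reasoned that no leaving group and no cyclic array of electrons assists the step. It reasoned that a carbon-carbon bond would be traded for a divalent carbon that the amino group should stabilise only in part. The hydrogen shift across a dissociating bond was expected to be poorly aligned, so the barrier was expected to be very costly. The forecaster concluded that the transition state should lie close to the products. On the sequence, the forecaster argued that C4-C8 would have to lengthen before H8 could reach C4. The hydrogen transfer was then expected as a compact episode of its own, so that the path would look like two stages through one saddle.

Now we follow the path itself. Two conventions come first. For the energies, unless something else is named, an energy here is an electronic energy at B3LYP-D3(BJ)/def2-SVP in the gas phase, and a barrier is counted from the minimum at the reactant end of the path. For the bonds, by bond order is meant the Wiberg bond order in the IAO basis, by charge the IAO charge.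

Look at the three changing bonds at the reactant end of the stretch, and at the distance between H8 and C4 in particular: 1% into the stretch of the path in which the bonds change, the electronic energy at B3LYP-D3(BJ)/def2-SVP in the gas phase stands at 27.6 kcal/mol above the minimum at the reactant end of the path; C4-H8 is 2.48 Å long (bond order 0.00), C8-H8 is 1.10 Å long (0.96), C4-C8 is 2.01 Å long (0.82).

The next thing to ask is the height of the top. The calculation finds a 73.9 kcal/mol barrier in electronic energy above the minimum at the reactant end of the path at B3LYP-D3(BJ)/def2-SVP in the gas phase. A second functional with a second basis set, applied to the same geometries, yields an 81.6 kcal/mol barrier in electronic energy above the minimum at the reactant end of the path at ωB97M-V/def2-TZVP//B3LYP-D3(BJ)/def2-SVP in the gas phase. On the height, then, the blind forecast of 80.0 kcal/mol for the barrier in electronic energy above the minimum at the reactant end of the path at B3LYP-D3(BJ)/def2-SVP in the gas phase came out 6.1 kcal/mol too high.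

Where is the top along the stretch? The answer is that the transition state lies at 42% of the stretch of the path in which the bonds change. The blind forecast that the transition state would be late does not hold: judged by how far the bond changes have come, the transition state is early.

What do the three bonds look like at that place? Among them, at the transition state, C4-C8 is further along than C4-H8, and at the transition state, C8-H8 is less advanced than C4-C8. As to the sequence over the whole path, the blind forecast that C4-C8 would change before C4-H8 along the path has the numbers leaning in its favour: they put C4-C8 ahead, though not by enough on every measure for a firm call. Concerning the number of stages, the forecast that the path would run in two stages does not hold: along the path the bonds change in one stage.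

Finally, go to the product end and look at where H8 now sits and how far apart the two carbons stand: 99% into the stretch of the path in which the bonds change, the electronic energy at B3LYP-D3(BJ)/def2-SVP in the gas phase stands at 57.8 kcal/mol above the minimum at the reactant end of the path; C4-H8 is 1.11 Å long (bond order 0.90), C8-H8 is 2.06 Å long (0.06), C4-C8 is 2.96 Å long (0.04).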